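Notes for later, one step, as drawn: `C=C[N:1]=[N+:8]=[N-:9].CCO[C:7](C)=[CH2:6]>>C=C[N:1]1[N:8]=[N:9][C@@:7](C)(OCC)[CH2:6]1`.

The forecaster reasoned that the chain of three nitrogens should add across the carbon-carbon double bond and close a five-membered ring in one transition state. The step drawn here, read from left to right, is a 1,3-dipolar cycloaddition of an azide to an alkene. Partner A is `C=C[N:1]=[N+:8]=[N-:9]`, which bears N1, N8 and N9, and partner B is `[CH2:6]=[C:7](C)OCC`, which bears C6 and C7.

Reading the drawing: N1 carries the vinyl group, N9 is the terminal nitrogen, C6 is the terminal methylene carbon, and C7 bears the methyl and the ethoxy group. N1-C6 and N9-C7 are the two new bonds, C6-C7 drops to a single bond and N1-N8 drops to a single bond. The product ring runs through N1, N8, N9, C7 and C6.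

Now the forecaster's line of thought, kept apart from the numbers. The forecaster reasoned that the ethoxy group on C7 should make partner B the electron-rich partner, with its nucleophilic character at C6. It reasoned that partner A should be the electron-poor one, and that the vinyl group should sharpen the electrophilic character at N1, mistaking N1 for the electrophilic end, which in an azide is the terminal nitrogen, N9. From that mistaken premise, the forecaster concluded that N1-C6 should carry the electronic stabilisation and run ahead. It expected N9-C7 to trail because the methyl and ethoxy groups on C7 would stand in the way and the ring would have to twist to keep the oxygen lone pair conjugated. The forecaster expected a clearly asynchronous geometry, with N1-C6 shorter than N9-C7. The forecaster reasoned that the matching of the two partners should bring the barrier down, and that bending the azide chain and losing the conjugation in partner B should keep the step costly. The forecaster judged that the forming bonds would still be stretched and the ring only partly closed, and that the saddle point should therefore sit roughly midway along the path.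

Now the calculation. Its saddle point has a single imaginary frequency of 395i cm-1, and along the path the bonds change in one stage. Within that mode, N1-C6 makes up 45% of the stretching of the two forming bonds in the imaginary mode, and N9-C7 makes up 55% of the stretching of the two forming bonds in the imaginary mode.

How long are the two forming bonds at the saddle point? The optimised structure has N1-C6 measuring 2.13 Å at the transition state. The forecast of 2.15 Å for N1-C6 turned out 0.02 Å too long, which counts as a hit. The other forming bond comes out with N9-C7 measuring 2.15 Å. For this distance, the forecast of 2.40 Å for N9-C7 turned out 0.25 Å too long. Side by side, N1-C6 at the transition state, 2.13 Å, and N9-C7, 2.15 Å, are about the same. For scale, the finished ring has N1-C6 measuring 1.45 Å at the product end of the path and N9-C7 measuring 1.50 Å.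

What do the frontier orbitals look like? The calculation places the HOMO of partner B at -6.1 eV at B3LYP-D3(BJ)/def2-SVP and the LUMO of partner A at -1.1 eV at B3LYP-D3(BJ)/def2-SVP. Across the pair, the gap from the HOMO of partner B to the LUMO of partner A at B3LYP-D3(BJ)/def2-SVP, 5.0 eV, is smaller than the gap from the HOMO of partner A to the LUMO of partner B at B3LYP-D3(BJ)/def2-SVP, 7.7 eV.

Before any charge or bond order, the convention for them: the charges are IAO charges and the bond orders are of Wiberg's kind, in the IAO basis, at B3LYP-D3(BJ)/def2-SVP. How much charge has moved between the partners? Partner A has taken up 0.14 e of charge at the transition state, and partner B has given up 0.14 e of charge at the transition state.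

How far have the bonds come? The saddle point carries an N1-C6 bond order of 0.35 at the transition state and an N9-C7 bond order of 0.33. The bond order of N1-C6 at the transition state, 0.35, and that of N9-C7, 0.33, are about the same. The bonds of the old chain and the old double bond stand at an N1-N8 bond order of 1.35 at the transition state, a C6-C7 bond order of 1.44 and an N8-N9 bond order of 2.08. N1-C6 has made 36% of its change in bond order, and N9-C7 has made 35% of its change in bond order. The two forming bonds have made 36% of their change in bond order on average, and the structure has a synchronicity of 0.99 at the transition state. On the position of the saddle point along the path, the blind forecast that the transition state would be central does not hold: the transition state is early.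

Last topic, the energies. For all of them, energies are given in electronic energy at ωB97M-V/def2-TZVP//B3LYP-D3(BJ)/def2-SVP in the gas phase and a barrier is counted from the complex of the two partners, unless something else is named. The energy balance of the step is a reaction energy that comes to -23.3 kcal/mol between the minima at the two ends of the path, in electronic energy at ωB97M-V/def2-TZVP//B3LYP-D3(BJ)/def2-SVP in the gas phase. How high is the climb? The step has a barrier that comes to 30.0 kcal/mol above the complex of the two partners, in electronic energy at ωB97M-V/def2-TZVP//B3LYP-D3(BJ)/def2-SVP in the gas phase. The blind forecast of 19.0 kcal/mol for the barrier in electronic energy above the complex of the two partners at ωB97M-V/def2-TZVP//B3LYP-D3(BJ)/def2-SVP in the gas phase turned out 11.0 kcal/mol too low.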